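`CCC(=O)[C:4](=[CH2:3])[CH2:5][N+:8](C)(C)[O-:6]>>CCC(=O)[C:4]([CH2:3][O:6][N:8](C)C)=[CH2:5]`

`C[N+:8](C)([CH2:5][C:4](C(F)(F)C(F)(F)F)=[CH2:3])[O-:6]>>C[N:8](C)[O:6][CH2:3][C:4](C(F)(F)C(F)(F)F)=[CH2:5]`

Read from left to right, both reactions drawn here are of one class: each is a [2,3]-Meisenheimer rearrangement of an allylic amine oxide.

The reacting framework is the same in both reactions. In the propanoyl member and in the pentafluoroethyl member alike, the reactant holds an allyl unit of three carbons: C3 is a terminal methylene joined by a double bond to C4, and C5 is a methylene joined by a single bond to C4. C5 is bonded to N8, which also carries two methyl groups and O6; N8 bears the formal positive charge and O6 the formal negative charge. In each reaction C3-O6 forms and C5-N8 breaks. As drawn, C3-C4 drops to a single bond and C4-C5 rises to a double bond. The one group that is changed sits on C4, the middle carbon of the allyl unit. This atom neither gains nor loses a neighbour, and it stands next to C3 and C5, the carbons where a bond forms and a bond breaks. In the propanoyl member C4 carries a ketone carbonyl carbon that continues into an ethyl chain; in the pentafluoroethyl member it carries a carbon with two fluorines, bonded in turn to a trifluoromethyl group. Each product carries no formal charges: O6 links C3 to N8, and C5 is the methylene end of the alkene.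

The barriers are given in electronic energy, all of them at B3LYP-D3(BJ)/def2-SVP; one set of geometries, from the gas phase, serves both media; a barrier means, for both members, the height above the reactant at its lowest located minimum; gaps of 1.0 kcal/mol or less are left uncalled. The propanoyl member comes to a barrier of 10.0 kcal/mol in the gas phase, the pentafluoroethyl member to one of 9.5 kcal/mol: the two lie 0.5 kcal/mol apart, too close to call. In a conductor-like polarizable continuum model of acetonitrile the barrier is 14.2 kcal/mol for the propanoyl member and 13.0 kcal/mol for the pentafluoroethyl member, a gap of 1.2 kcal/mol with the pentafluoroethyl member as the lower. Going from the gas phase to the conductor-like model of acetonitrile, the barrier of the propanoyl member moves by +4.2 kcal/mol, that of the pentafluoroethyl member by +3.5 kcal/mol; taken as the pentafluoroethyl member's barrier less the propanoyl member's, the gap is -0.5 kcal/mol in the gas phase and -1.2 kcal/mol in the conductor-like model of acetonitrile, a move of 0.7 kcal/mol. Among 196 counted pairs that 103 reactions of the class form, by size, the median move is 4.2 kcal/mol for a barrier and 0.8 kcal/mol for a gap, and eight gaps of ten move by 1.4 kcal/mol or less; of the 110 pairs with a called gap in the gas phase the order is the same in the conductor-like model of acetonitrile for 99, the other way round for none and too close to call for 11; the class's count takes in this pair too. Turning to a further pair of the class, the estimate of the gap in the conductor-like model of acetonitrile is the gap in the gas phase, to within 1.4 kcal/mol in eight cases of ten; against a gap's 0.8 kcal/mol, a barrier's own median move is 4.2 kcal/mol: twice as much or more; the 1.4 kcal/mol comes from the spread of the gaps' moves and says nothing of the error of the continuum model. Here the gap moves by 0.7 kcal/mol, which is within the allowance of 1.4 kcal/mol; and an order that cannot be called in the gas phase is called in the conductor-like model of acetonitrile: the lower barrier is the pentafluoroethyl member's.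

How often such an estimate holds was counted on some computed cases of the class; for further cases it may hold less often.

On the same geometries the more reliable ωB97M-V/def2-TZVP gives gas-phase barriers of 17.3 kcal/mol for the propanoyl member and 18.8 kcal/mol for the pentafluoroethyl member. By those values the propanoyl member has the lower barrier. In acetonitrile, by the same solvent shifts as above, they become 21.5 kcal/mol for the propanoyl member and 22.3 kcal/mol for the pentafluoroethyl member, so there the two barriers are too close to rank.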